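`Cl[C:2]([C@@H:7](c1ccccc1)[CH2:6][CH:1]=[CH2:9])=[CH2:3]`

A phenyl group sits on C7, and a chlorine sits on C2, the carbon bonded to C7. C2 also carries the methylene carbon C3 through a double bond. C7 carries C6, and C6 is bonded to C1, whose double bond ends in the methylene carbon C9. The reaction as drawn is `Cl[C:2]([C@@H:7](c1ccccc1)[CH2:6][CH:1]=[CH2:9])=[CH2:3]>>Cl/[C:2](=[CH:7]\c1ccccc1)[CH2:3][CH2:9][CH:1]=[CH2:6]`.

As drawn, from left to right, this step is a Cope rearrangement.

C9-C3 forms and C6-C7 breaks. C7-C2 rises to a double bond, C1-C6 rises to a double bond, C9-C1 drops to a single bond and C2-C3 drops to a single bond.

The forecaster reasoned that a path of this kind leaves no room for an intermediate, so it expected a single stage. It argued that the phenyl group on C7 would favour a looser transition state. C6-C7 should then break ahead of the formation of C9-C3. The forecaster expected conjugation of the phenyl group in the product to make the step strongly downhill, so the transition state should lie early. It reasoned that the phenyl group on a breaking carbon should bring the barrier beneath that of the unsubstituted rearrangement, and that the downhill drive should help further.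

For the numbers that come next, the level is B3LYP-D3(BJ)/def2-SVP in the gas phase, the energies are given in electronic energy and a barrier is counted from the minimum at the reactant end of the path, unless something else is named. The bond orders are of Wiberg's kind, in the IAO basis and the charges are IAO charges.

Look at C9-C3 and C6-C7: once 24% of the stretch of the path in which the bonds change lies behind, the electronic energy at B3LYP-D3(BJ)/def2-SVP in the gas phase has come to 19.1 kcal/mol above the minimum at the reactant end of the path; C9-C3 measures 2.39 Å (bond order 0.13), C6-C7 measures 1.75 Å (0.82).

Where does the transition state lie? 50% of the stretch of the path in which the bonds change lies before the transition state.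

How do C9-C3 and C6-C7 stand at that point? Once 50% of the stretch of the path in which the bonds change lies behind, the electronic energy at B3LYP-D3(BJ)/def2-SVP in the gas phase has come to 29.1 kcal/mol above the minimum at the reactant end of the path; C9-C3 measures 2.14 Å (bond order 0.42), C6-C7 measures 2.07 Å (0.48). The blind forecast that the transition state would be early does not hold: at the transition state the two forming and breaking bonds stand, on average, at 47% of their change in bond order; under 40% counts as early and over 60% as late, so it is central; the per cent of the stretch measures something else, the place on the way.

How high is the barrier? The calculation gives a barrier that comes to 36.0 kcal/mol in electronic energy above the minimum at the reactant end of the path at ωB97M-V/def2-TZVP//B3LYP-D3(BJ)/def2-SVP in the gas phase. Beside it stands a barrier that comes to 29.1 kcal/mol in electronic energy above the minimum at the reactant end of the path at B3LYP-D3(BJ)/def2-SVP in the gas phase. The blind forecast of 29.0 kcal/mol for the barrier in electronic energy above the minimum at the reactant end of the path at B3LYP-D3(BJ)/def2-SVP in the gas phase came out 0.1 kcal/mol too low, which counts as a hit.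

Do C6-C7 and C9-C3 change together or one after the other? The blind forecast that C6-C7 would change before C9-C3 along the path has the numbers leaning in its favour: the bond orders at the transition state put C6-C7 ahead, though it does not lead by enough on every measure for a firm call.

How many stages does the path have? The forecast that the path would run in one stage holds: the path has a single stage. The reacting atoms form a ring of six atoms at the transition state, in the chair shape.

Then look once more at C9-C3 and C6-C7: once 96% of the stretch of the path in which the bonds change lies behind, the electronic energy at B3LYP-D3(BJ)/def2-SVP in the gas phase has come to 7.2 kcal/mol above the minimum at the reactant end of the path; C9-C3 measures 1.61 Å (bond order 0.93), C6-C7 measures 2.51 Å (0.07). From the point at 96% of that stretch the energy has 11.9 kcal/mol yet to fall to the minimum at the product end of the path. The step has a reaction energy of -4.7 kcal/mol in electronic energy between the minima at the two ends of the path at B3LYP-D3(BJ)/def2-SVP in the gas phase.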